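`[H]/N=[C:5](\C)[N:8](C)N.N[CH:4]=[CH2:1]`

Which bonds are made and broken between C5, C4, C1 and N8 in `[H]/N=[C:5](\C)[N:8](C)N.N[CH:4]=[CH2:1]>>[H]/N=[C:5](\C)[C@H:4](N)[CH2:1][N:8](C)N`, and what barrier does the calculation give for that change? The class of this step gathers steps that start from two molecules, drawn from a public data set and recomputed alike, in each of which, as here, a carbon-carbon bond forms, a carbon-nitrogen bond forms, a carbon-nitrogen bond breaks and a carbon-carbon double bond becomes a single bond. For the class it counts which bonds change and which of them share an atom, nothing else in the molecules; no member has more than 10 non-hydrogen atoms. The molecule `[H]/N=[C:5](\C)[N:8](C)N` has C5 at its centre: this carbon bears a methyl group, a double bond to an imine nitrogen that carries one hydrogen, and a single bond to N8. N8 bears a methyl group and an amino group, and N8 and that amino nitrogen form a hydrazine unit. The partner `N[CH:4]=[CH2:1]` is aminoethene: C4 bears the amino group and one hydrogen, and C1 is the methylene end of the double bond. C5-C4 forms between the imine carbon and the amino-bearing alkene carbon, and N8-C1 forms between the methylated nitrogen and the methylene end. N8-C5 breaks, and C4-C1 drops to a single bond. At the saddle point C5, C4, C1 and N8 are the reacting atoms of a ring of four atoms. In the product `[H]/N=[C:5](\C)[C@H:4](N)[CH2:1][N:8](C)N`, an open chain, C5 bears C4 in the place of N8, C4 is a stereocentre with its amino group and hydrogen between C5 and C1, and N8 bears C1 as a methylene link. On geometries from B3LYP-D3(BJ)/def2-SVP throughout: electronic energies in the gas phase, with barriers from the separated molecules. This step's barrier is 64.6 kcal/mol at B3LYP/def2-SVP and 55.3 kcal/mol at B3LYP-D3(BJ)/def2-SVP: it moves by -9.3 kcal/mol. The class's own record, 217 steps computed alike: a median move of -7.1 kcal/mol, eight of ten from -9.3 kcal/mol to -5.9 kcal/mol: this step lies at the lower edge of that span. The barrier at B3LYP-D3(BJ)/def2-SVP of a next step computed alike is estimated by its barrier at B3LYP/def2-SVP with the class's median added, give or take 2.2 kcal/mol: the sum lay that near in eight of ten or more of the steps counted. On this step itself the barrier at B3LYP/def2-SVP lies 9.3 kcal/mol from the one at B3LYP-D3(BJ)/def2-SVP; the median added brings it to 57.5 kcal/mol, 2.2 kcal/mol away: within the allowance. This step is itself among the 217 steps counted.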